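What really happens in this four-membered ketone when it opens, and what can I take from its barrier?

Start with what sits at the reacting atoms in `O=[C:2]1[CH:5]=[CH:8][C@:4]1(F)C(F)F>>O=[C:2]=[CH:5]/[CH:8]=[C:4](/F)C(F)F`: C4 bears a fluorine and a difluoromethyl group, and its ring neighbour C2 is the carbonyl carbon. The step drawn here, read from left to right, is an electrocyclic ring opening of a cyclobutenone to a vinylketene. The reactant is a four-membered ring of C2, C5, C8 and C4, with C5 and C8 each carrying one hydrogen and joined by a double bond. The C2-C4 bond breaks, and the ring opens into a chain. C5-C8 drops to a single bond. C2-C5 rises to a double bond, which gives C2 a double bond on each side, to oxygen and to C5. C8-C4 rises to a double bond, and C4 becomes an alkene carbon.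

One level serves throughout, B3LYP-D3(BJ)/def2-SVP, and the energies are electronic; the geometries are those optimised in the gas phase, and a solvent model enters by single-point energies on them; barriers are heights above the reactant at its lowest located minimum. This step's barrier stands at 23.1 kcal/mol in the gas phase and at 23.5 kcal/mol in a conductor-like polarizable continuum model of toluene: a change of +0.4 kcal/mol. In the class as counted, 919 steps, the barrier shifts by a median of +0.8 kcal/mol, in eight of ten steps by +0.3 kcal/mol to +1.1 kcal/mol; this step belongs to those counted and lies within that span. Should a further step of the class come up, the barrier in the conductor-like model of toluene is estimated as the one in the gas phase plus 0.8 kcal/mol, plus or minus 0.5 kcal/mol, the farthest that the span runs from its median; the margin speaks of the shift alone and leaves open whether the continuum model is right; at 0.5 kcal/mol the margin is over half of the median's 0.8 kcal/mol: the rule says which way the barrier shifts rather than how far. With this step's own numbers the rule reads 23.1 kcal/mol plus 0.8 kcal/mol, or 23.9 kcal/mol; computed in the conductor-like model of toluene, the barrier is 23.5 kcal/mol, and that leaves 0.4 kcal/mol, inside the margin; the barrier in the gas phase, left as it is, lies just as far from the value computed in the conductor-like model of toluene, 0.4 kcal/mol.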